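`CO[C:6]1=[CH:3][CH:5]=[CH:4]C1.C[N:7]=[O:1]`

A methoxy group sits on C6 of the diene `CO[C:6]1=[CH:3][CH:5]=[CH:4]C1`, and its neighbour C3 bears one hydrogen; a methyl group sits on N7 of nitrosomethane `C[N:7]=[O:1]`, next to O1. The product is `CO[C@@:6]12C[C@@H:4]([CH:5]=[CH:3]1)[O:1][N:7]2C`. The step drawn here, read from left to right, is a hetero-Diels-Alder reaction of a diene with a heterodienophile. The diene is a five-membered carbon ring, and its one saturated member is a methylene group. That methylene group joins C6 to C4, the two ends of the diene, and C4 bears one hydrogen. Two bonds form: C6-N7 and C4-O1. No pair of atoms bonded on the reactant side is parted in the product. C6-C3 drops to a single bond, C5-C4 drops to a single bond, C3-C5 rises to a double bond, and N7-O1 drops to a single bond. The product is bicyclic: C6 and C4 are the bridgeheads, linked by the methylene carbon, by N7 and O1, and by C3 and C5. C6 bears no hydrogen, and its four bonds run to the methoxy oxygen, N7, C3 and the methylene carbon. N7 bears the methyl group, C6 and O1. Both bridgeheads are stereocentres, drawn with one defined configuration. One set of geometries, optimised at B3LYP-D3(BJ)/def2-SVP, serves both levels; by reaction energy is meant the difference between the separate, relaxed molecules of the two sides; the energies are electronic, in the gas phase. The reaction energy of this step is -17.6 kcal/mol at B3LYP-D3(BJ)/def2-SVP, -11.1 kcal/mol at B3LYP-D3(BJ)/def2-TZVP: a shift of +6.5 kcal/mol. Over 648 counted steps of this class, the same change of level shifts the reaction energy by +6.6 kcal/mol in the median, by +4.2 kcal/mol to +7.8 kcal/mol in eight of ten; this step is among those counted and lies inside that span. On a further step of the class, its reaction energy at B3LYP-D3(BJ)/def2-SVP plus 6.6 kcal/mol stands for the one at B3LYP-D3(BJ)/def2-TZVP, give or take 2.4 kcal/mol (how far the span above reaches from its median); the margin is on the shift between the two levels alone, not on how accurate either level is. Worked on this step, -17.6 kcal/mol plus 6.6 kcal/mol makes -11.0 kcal/mol, where B3LYP-D3(BJ)/def2-TZVP gives -11.1 kcal/mol; the difference, 0.1 kcal/mol, is inside the margin. On the same geometries the more reliable ωB97M-V/def2-TZVP gives this step a reaction energy of -18.8 kcal/mol.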